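`C/[C:8]([CH3:5])=[CH:4]/[CH:1]=[N:7]/Cc1ccccc1`

The bond H5-N7 has to form and the bond H5-C5 has to break. The step as drawn is `C/[C:8]([CH3:5])=[CH:4]/[CH:1]=[N:7]/Cc1ccccc1>>C[C:8](=[CH2:5])/[CH:4]=[CH:1]\[NH:7]Cc1ccccc1`.

The step drawn here, read from left to right, is a [1,5] sigmatropic shift of hydrogen from a methyl group, cis to the imine carbon and facing the lone pair of nitrogen, to the nitrogen of a 1-azadiene, giving a dienamine.

Read along the reactant, N7 carries the benzyl group and is double-bonded to C1. C1 is joined to C4, C4 is double-bonded to C8, and C8 carries two methyl groups, one of which holds C5 and H5. In the product, N7 holds the former H5 beside the benzyl group, and C5 has become a methylene end. The drawn skeleton changes with the hydrogen: C5-C8 rises to a double bond, and C4-C1 rises to a double bond. C8-C4 drops to a single bond, and C1-N7 drops to a single bond.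

What does it cost to reach the saddle point of this change, and what exactly does that figure count? Barriers are counted from the reactant at its lowest located minimum; unless something else is named they are given in electronic energy, in the gas phase, at ωB97M-V/def2-TZVP//B3LYP-D3(BJ)/def2-SVP. For this hydrogen transfer, the calculation gives a barrier of 28.9 kcal/mol in electronic energy above the reactant at its lowest located minimum at ωB97M-V/def2-TZVP//B3LYP-D3(BJ)/def2-SVP in the gas phase.

From which point does that count start? Only one molecule enters the reaction, so there are no separated partners to consider. The reactant end of the path is a minimum in its own right, and it offers a second starting point. The same saddle point carries a barrier of 28.9 kcal/mol in electronic energy above the minimum at the reactant end of the path at ωB97M-V/def2-TZVP//B3LYP-D3(BJ)/def2-SVP in the gas phase.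

What happens to the barrier when the geometries stay as they are and the energy is evaluated by other methods? Across the set, the barrier in electronic energy above the reactant at its lowest located minimum in the gas phase, always with the saddle point and the minima on both sides as optimised at B3LYP-D3(BJ)/def2-SVP, comes to 25.7 kcal/mol at B3LYP-D3(BJ)/def2-SVP, 29.0 kcal/mol at B3LYP-D3(BJ)/6-31G(d), 30.3 kcal/mol at M06-2X/6-31G(d), 26.7 kcal/mol at ωB97X-D/def2-SVP and 28.9 kcal/mol at ωB97M-V/def2-TZVP.

How does each alternative compare with the level of the geometry itself? Each comparison below takes that level as its reference. In electronic energy in the gas phase, the change from B3LYP-D3(BJ)/def2-SVP to B3LYP-D3(BJ)/6-31G(d)//B3LYP-D3(BJ)/def2-SVP raises the barrier, counted from the reactant at its lowest located minimum, by 3.3 kcal/mol. Likewise, in electronic energy in the gas phase, the change from B3LYP-D3(BJ)/def2-SVP to M06-2X/6-31G(d)//B3LYP-D3(BJ)/def2-SVP raises the barrier, counted from the reactant at its lowest located minimum, by 4.6 kcal/mol. Finally, in electronic energy in the gas phase, the change from B3LYP-D3(BJ)/def2-SVP to ωB97X-D/def2-SVP//B3LYP-D3(BJ)/def2-SVP moves the barrier, counted from the reactant at its lowest located minimum, by 1.0 kcal/mol, which counts as about the same.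

One question remains: where does the step lead, once the hydrogen sits on N7 and the dienamine stands complete? The step shows a 2.6 kcal/mol reaction energy in electronic energy between the minima at the two ends of the path at B3LYP-D3(BJ)/def2-SVP in the gas phase. It also shows a 2.6 kcal/mol reaction energy in electronic energy between the minima at the two ends of the path at ωB97M-V/def2-TZVP//B3LYP-D3(BJ)/def2-SVP in the gas phase.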